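Which bonds change in `N#C[C:8]#[N+:9][CH-:2][C:1]1=[C:6]([CH3:3])CCC1>>N#C/[CH:8]=[N:9]/[CH:2]=[C:1]1/CCC[C:6]1=[CH2:3]`, and how high is its barrier?

H3-C8 has to form, and H3-C3 has to break. The step drawn here, read from left to right, is a [1,6] shift of hydrogen from a methyl group, cis to the dipole on the far carbon of the vinyl group, to the nitrile carbon of a C-vinyl nitrile ylide, giving a 2-azatriene.

Start with the reactant. Its five-membered ring consists of C1, C6 and three methylene groups, and C1 and C6 are joined by the ring's double bond. C6 carries the methyl group C3, and H3 is one of the three hydrogens on C3. C1 carries C2, a carbon with one hydrogen and a formal negative charge. C2 is bonded to N9, which bears a formal positive charge. Next along the chain is the nitrile carbon C8, triple-bonded to that nitrogen and bearing a cyano group.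

Now the product. C8 bears the former H3 beside the cyano group, and its bond to nitrogen is drawn double. C3-C6 rises to a double bond, which makes C3 an exocyclic methylene end. C1-C2 rises to a double bond, and C6-C1 drops to a single bond. The product carries no formal charges.

Nothing was optimised in a solvent model: the gas-phase geometries are kept, and the energy in such a model is computed on them as they are; as its zero a barrier has the reactant at its lowest located minimum; the barriers told here are electronic energies, all at B3LYP-D3(BJ)/def2-SVP. The barrier of this step is 17.8 kcal/mol in a conductor-like polarizable continuum model of acetonitrile, 18.3 kcal/mol in the SMD (solvation model based on density) continuum model of acetonitrile, and the shift is +0.5 kcal/mol. Looking at all 166 counted steps of this class, the shift of the barrier has +0.6 kcal/mol as its median and +0.5 kcal/mol to +0.8 kcal/mol as the span of eight in ten; this step is one of the counted; it lies at the lower edge of that span. With a further step of the class in view, the barrier in the conductor-like model of acetonitrile plus 0.6 kcal/mol serves as the estimate of the one in the SMD model of acetonitrile, the margin being 0.2 kcal/mol, the span's greatest distance from the median; what the margin covers is the shift's spread among the counted steps, not a model's error. Carried out on this step, the rule gives 17.8 kcal/mol plus 0.6 kcal/mol, that is 18.4 kcal/mol; the barrier computed in the SMD model of acetonitrile is 18.3 kcal/mol; the two lie 0.1 kcal/mol apart, inside the margin; without the 0.6 kcal/mol of the rule the gap is 0.5 kcal/mol.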